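What does it cost this radical to close its ring? Look at the reaction first: `N(C[CH:3]=[CH2:2])(c1c(nc(OCc2c(onc2-c2c(Cl)cccc2Cl)C(C)C)c[c:7]1)C(F)(F)F)C(c1ccc(C(=O)O)cc1)=O>>OC(=O)c1ccc(cc1)C(N1c2c(nc(OCc3c(onc3-c3c(Cl)cccc3Cl)C(C)C)c[c:7]2[C@H:3](C1)[CH2:2])C(F)(F)F)=O`. The step is an attack of an aryl radical on an allyl group that makes a five-membered ring.

Now read the drawing. Which atom carries the open valence? It is C7, a carbon of the pyridine ring. Its neighbour in that ring bears the amide nitrogen, and that nitrogen carries the allyl group, with C3 as the inner alkene carbon and C2 as the terminal methylene. Count the atoms of the new ring: C7, the ring carbon beside it, the nitrogen, the methylene carbon next to that nitrogen, and C3. That makes five.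

Which bonds change? C3-C7 forms, and nothing breaks. C2-C3 drops to a single bond, and in the product the open valence sits on C2, outside the new ring. What stands beside the reacting atoms? The nitrogen-bearing ring carbon has the trifluoromethyl group on its other neighbour, and the amide nitrogen also bears a benzoyl group with a carboxylic acid on it.

Take C2-C3 as your yardstick: the computation returns C2-C3 of length 1.32 Å at the reactant end of the path. How close do C3 and C7 come at the transition state, and what has become of the alkene bond there? The optimised structure shows C3-C7 at 2.28 Å at the saddle point and C2-C3 at 1.35 Å at the saddle point. Set beside these the bonds of the new ring system, with a C3-C7 separation of 1.52 Å at the end of the path and C2-C3 at 1.48 Å at the path's product end.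

Back to the opening question. To put a number on it, barriers count from the minimum on the reactant side, in gas-phase electronic energy. Both energies and geometries stem from a neural network potential, OrbMol v2. For this closure you get a barrier that comes to 3.5 kcal/mol. And where does the step finish? The computation returns a reaction energy that comes to -32.0 kcal/mol between the minima at either end. One initial conformer underlies the barrier. The potential mimics ωB97M-V with def2-TZVPD.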